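`c1ccc([C:5]#[N+:4][S-:3])cc1.CCOC[C:7]#[CH:2]>>CCOC[c:7]1[s:3][n:4][c:5](-c2ccccc2)[cH:2]1`

`c1ccc([C:5]#[N+:4][S-:3])cc1.CC(=O)OCC[C:7]#[CH:2]>>CC(=O)OCC[c:7]1[s:3][n:4][c:5](-c2ccccc2)[cH:2]1`

The pair shown is made of two reactions of a single class: each time, from left to right as drawn, a 1,3-dipolar cycloaddition of a nitrile sulfide to an alkyne.

The single change between the two structures lies in the alkyne: the methylene carbon on C7 bears an ethoxy group in the ethoxy member and an acetoxymethyl group in the acetoxymethyl member. On the left-hand side of each reaction stand two molecules. One, common to both members, is the nitrile sulfide, a chain of S3, N4 and C5 with a phenyl ring on C5, drawn with a positive formal charge on N4 and a negative one on S3. The other is a terminal alkyne, with a hydrogen on C2 and the methylene carbon on C7. The right-hand side holds one molecule, built around a five-membered ring of S3, N4, C5, C2 and C7. Two bonds form, in both members alike: C5-C2 and S3-C7. The triple bonds drawn between C5 and N4 and between C2 and C7 are absent on the right-hand side, where each of these pairs is a bond of the ring, and the formal charges on S3 and N4 are gone as well. The changed group stands apart from the atoms whose bonds change on both sides: the methylene carbon lies between it and C7, an alkyne carbon on the left-hand side and a ring carbon on the right-hand side.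

A reaction energy is, for both members, the difference between the separate, relaxed molecules of the two sides, left-hand side subtracted from right-hand side; lower means more negative or less positive, and a lower member is named only where the two differ by more than 1.0 kcal/mol; what is compared throughout is the electronic reaction energy at B3LYP-D3(BJ)/def2-SVP; the structures of reactants and products were optimised once, in the gas phase, and both media use them. The reaction energies in the gas phase are -80.5 kcal/mol (the ethoxy member) and -81.6 kcal/mol (the acetoxymethyl member); the two differ by 1.1 kcal/mol, with the acetoxymethyl member the lower. The ethoxy member has a reaction energy of -78.8 kcal/mol in a conductor-like polarizable continuum model of toluene, the acetoxymethyl member one of -80.0 kcal/mol; the two differ by 1.2 kcal/mol, with the acetoxymethyl member the lower. Subtracting the ethoxy member's reaction energy from the acetoxymethyl member's gives the energy of a formal exchange: the acetoxymethyl member's reaction forwards, the ethoxy member's backwards. As the medium changes, the ethoxy member's reaction energy shifts by +1.7 kcal/mol, the acetoxymethyl member's by +1.6 kcal/mol; the difference was -1.1 kcal/mol and becomes -1.2 kcal/mol: a change of 0.1 kcal/mol. For this class the count runs over 434 pairs, which draw on 325 reactions: 0.2 kcal/mol is the median size of a difference's change, 1.8 kcal/mol that of a reaction energy's shift; in eight pairs out of ten the change is 0.5 kcal/mol or less; for the 229 pairs that can be ranked in the gas phase, the ranking in the conductor-like model of toluene is the same in 209, reversed in none and too close to call in 20; this pair was itself counted for the class. If a pair is a new one of this class, the difference in the conductor-like model of toluene can be put equal to the one in the gas phase, a rule that is off by 0.5 kcal/mol or less eight times out of ten; the ranking is kept in 209 of 229 ranked pairs; for a single reaction energy the median shift is 1.8 kcal/mol: at least twice a difference's 0.2 kcal/mol; what is measured is the change of medium, not the error of the continuum model. This pair's own difference changes by 0.1 kcal/mol between the two settings, within the rule's 0.5 kcal/mol; the acetoxymethyl member stays the lower member, in the gas phase and in the conductor-like model of toluene.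

How often such an estimate holds was counted on some computed cases of the class; for further cases it may hold less often.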